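What can be read off the drawing before any number is asked for? The reactant `O=[C:7]1[C@@H]2C[CH2:8][N:4]2[CH2:1]1` is built of two four-membered rings that share the nitrogen N4 and a bridgehead carbon. One ring holds the ketone carbon C7, which is bonded to the methylene C1, and C1 in turn is bonded to N4. The other ring holds C8, a methylene next to N4 that carries H8. In the product `O=[CH:7][C@@H]1C[CH:8]=[N+:4]1[CH2-:1]` the ketone ring is open. C7 has become an aldehyde carbon, N4 carries a formal positive charge, C8 is doubly bonded to it, and C1 is a methylene end with a formal negative charge. The list of changes can be written down from that. C7-H8 forms. C7-C1 breaks. C8-H8 breaks. The reacting atoms form a ring of five at the transition state.

What would one expect from these structures alone? The forecaster pictured a hydride passing from the carbon next to nitrogen onto the carbonyl carbon. It reasoned that the hydrogen would leave its old carbon and then bind to the new one. The forecaster thought that the carbon-carbon bond would give way only once the hydride shift was largely done, so that the path should show two stages through one saddle point. The forecaster judged the charge-separated product to be high in energy, so the transition state should be late. For the barrier, the forecaster assumed that relief in the small rings would offset the cost of the unfavourable product.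

A sceptic needs conventions before figures. On the bonds, bond orders are Wiberg bond orders in the IAO basis. On the energies, energies are given in electronic energy at B3LYP-D3(BJ)/def2-SVP in the gas phase, unless something else is named, and a barrier is counted from the minimum at the reactant end of the path.

Where do H8 and the two carbons stand near the start of the stretch? The calculation gives a point there: 2% into the stretch of the path in which the bonds change, the electronic energy at B3LYP-D3(BJ)/def2-SVP in the gas phase stands at 19.3 kcal/mol above the minimum at the reactant end of the path; C7-H8 is 2.00 Å long (bond order 0.04), C7-C1 is 1.61 Å long (0.90), C8-H8 is 1.12 Å long (0.88).

The next thing to look at is the carbon-carbon bond of the ketone ring, once H8 has found its new partner. The calculation gives a point for that: 51% into that stretch the energy stands at 55.9 kcal/mol; C7-H8 is 1.17 Å long (bond order 0.78), C7-C1 is 1.80 Å long (0.62), C8-H8 is 2.16 Å long (0.10).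

Which of the bonds moves when? According to the calculation, along the path C7-C1 lags behind C8-H8. For the two bonds to hydrogen, the blind forecast that C8-H8 would change before C7-H8 along the path does not hold: along the path C8-H8 and C7-H8 change together. On the number of stages, the forecast that the path would run in two stages does not hold: along the path the bonds change in one stage.

Where on this stretch does the saddle point lie? By the calculation, the transition state comes at 37% of the stretch of the path in which the bonds change. On its character, the blind forecast that the transition state would be late holds: judged by how far the bond changes have come, the transition state is late.

How high is the climb? The calculation gives a 56.5 kcal/mol barrier in electronic energy above the minimum at the reactant end of the path at B3LYP-D3(BJ)/def2-SVP in the gas phase. On the same geometries the second method gives a 61.7 kcal/mol barrier in electronic energy above the minimum at the reactant end of the path at ωB97M-V/def2-TZVP//B3LYP-D3(BJ)/def2-SVP in the gas phase. As for the estimate made from the structures, the blind forecast of 45.0 kcal/mol for the barrier in electronic energy above the minimum at the reactant end of the path at B3LYP-D3(BJ)/def2-SVP in the gas phase came out 11.5 kcal/mol too low.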